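Here is the problem for the board. We take the step `N[C:2]1([OH:6])C(O)C[CH2:5]1.[NH:7]=[CH2:1]>>N[C:2](C(O)C[CH2:5][CH2:1][NH2:7])=[O:6]`, in which the two reactants give one open-chain product. How high is the barrier, and what is the reaction energy? Unless something else is named, an energy here is an electronic energy at B3LYP-D3/TZVP in the gas phase, and a barrier is counted from the separate reactants, each as the data set optimised it on its own. The RGD1 data set reports no path followed from this saddle point at a DFT level; it assigned the saddle point to this reaction with a trained classifier; the energies, at B3LYP-D3/TZVP, are the set's own, and the bond orders and charges are ours, at B3LYP-D3(BJ)/def2-SVP on the set's geometries.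

We begin with what the drawings show. The reactant `N[C:2]1([OH:6])[CH2:5]CC1O` is a four-membered carbon ring. Its ring carbon C2 bears an amino group and a hydroxyl group, whose oxygen is O6 and whose hydrogen is H6. C5 is the ring methylene next to C2. The other reactant, `[CH2:1]=[NH:7]`, is a carbon-nitrogen double bond, C1 to N7. In the product `[NH2:7][CH2:1][CH2:5]CC(O)[C:2](N)=[O:6]` the four-membered ring is gone and C2 is the carbon of a primary amide.

Which bonds change between the two drawings? C1-C5 forms and N7-H6 forms. C5-C2 breaks and O6-H6 breaks. C2-O6 rises to a double bond, and C1-N7 drops to a single bond. Written round, the reacting atoms are C1, C5, C2, O6, H6 and N7, so they make a ring of six atoms at the transition state.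

What does that ring look like at the saddle point? The geometry has C1-C5 at 2.57 Å and N7-H6 at 1.18 Å and C5-C2 at 2.10 Å and O6-H6 at 1.30 Å at the transition state.

How far has each of the four bonds changed there? We need a common measure: charges are IAO charges and bond orders are Wiberg bond orders in the IAO basis, at B3LYP-D3(BJ)/def2-SVP on the data set's geometries. For the hydrogen held between oxygen and nitrogen, O6-H6 stands at 62% of its change in bond order at the transition state, and N7-H6 stands at 61% of its change in bond order. For the two carbon-carbon bonds, C5-C2 stands at 47% of its change in bond order, and C1-C5 stands at 22% of its change in bond order.

How do the two new bonds compare? The calculation says that N7-H6 is further along than C1-C5 at the transition state. And the ring bond that opens against the chain bond that closes? Here at the transition state, C5-C2 is further along than C1-C5.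

What do the two bonds that only change order show? The calculation gives a bond order of 1.31 for C2-O6 at the transition state and a bond order of 1.67 for C1-N7.

Where does charge sit on the carbon that gives up one partner and takes another? The calculation gives C5 with a charge of -0.42 e, beside C2 with a charge of 0.38 e.

Where does the saddle point stand overall, and how evenly do the bonds share the change? On the whole, the four forming and breaking bonds have made 48% of their change in bond order on average, and the saddle point is central. The calculation also gives a synchronicity of 0.81 at the transition state.

Now the energies. How high is the climb? The calculation gives a barrier in electronic energy at B3LYP-D3/TZVP in the gas phase (above the separate reactants, each as the data set optimised it on its own) that comes to 30.7 kcal/mol. What separates the two sides? It gives a reaction energy of -60.3 kcal/mol in electronic energy at B3LYP-D3/TZVP in the gas phase (between the molecules of the two sides, each as the data set optimised it on its own). And the way back? For that it gives a reverse barrier of 91.0 kcal/mol in electronic energy at B3LYP-D3/TZVP in the gas phase (above the product as the data set optimised it on its own).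

In short: a barrier of 30.7 kcal/mol in electronic energy at B3LYP-D3/TZVP in the gas phase (above the separate reactants, each as the data set optimised it on its own); a reaction energy of -60.3 kcal/mol in electronic energy at B3LYP-D3/TZVP in the gas phase (between the molecules of the two sides, each as the data set optimised it on its own).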